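Start with the two partners as drawn. In `C[C:9](C)=[N+:7]=[N-:6]`, C9 carries two methyl groups and is double-bonded to N7, which holds the formal positive charge. N7 is in turn joined to N6, the terminal nitrogen, which holds the formal negative charge and has no substituent. In `CCCC[C:8]#[CH:4]`, the triple bond runs between C8, which carries a straight butyl chain, and C4, which carries one hydrogen. The drawn result is `CCCC[C:8]1=[CH:4][N:6]=[N:7][C:9]1(C)C`.

The step drawn here, read from left to right, is a 1,3-dipolar cycloaddition of a diazo compound to an alkyne.

The labels show what has to change. C9 and N6 belong to one partner, C8 and C4 to the other. C9-C8 forms and N6-C4 forms, so a ring closes. C9-N7 drops to a single bond. C8-C4, a triple bond in the alkyne, is a double bond in the drawing on the right. The butyl chain stands on the ring carbon next to C9, and the hydrogen stands on the ring carbon next to N6. The drawn product holds a ring of five atoms.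

The path comes next, and two conventions apply to it. For the energies, here the level is B3LYP-D3(BJ)/def2-SVP in the gas phase, energies are told in electronic energy and a barrier is measured from the complex of the two partners, save where something else is named. Throughout, bond orders are Wiberg bond orders in the IAO basis. The path runs in one stage.

Where does the transition state lie? 31% of the stretch of the path in which the bonds change lies before the transition state.

What do C9-C8 and N6-C4 measure at that point? In the calculation, once 31% of the stretch of the path in which the bonds change lies behind, the electronic energy at B3LYP-D3(BJ)/def2-SVP in the gas phase has come to 15.5 kcal/mol above the complex of the two partners; C9-C8 measures 2.31 Å (bond order 0.27), N6-C4 measures 2.28 Å (0.27).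

How high is the barrier? The step carries a barrier that comes to 15.5 kcal/mol in electronic energy above the complex of the two partners at B3LYP-D3(BJ)/def2-SVP in the gas phase, and beside it stands a barrier that comes to 17.1 kcal/mol in electronic energy above the complex of the two partners at ωB97M-V/def2-TZVP//B3LYP-D3(BJ)/def2-SVP in the gas phase.

How far have the two forming bonds changed at the transition state, and what does that make it by bond order? The two forming bonds have made 26% of their change in bond order at the transition state, on average: by that measure (under 40% early, over 60% late) it is early; where it lies on the way, in per cent of the stretch, is another measure.

What do C9-C8 and N6-C4 measure near the close of the stretch? On the computed path, once 99% of the stretch of the path in which the bonds change lies behind, the electronic energy at B3LYP-D3(BJ)/def2-SVP in the gas phase has come to 40.9 kcal/mol below the complex of the two partners; C9-C8 measures 1.60 Å (bond order 0.95), N6-C4 measures 1.54 Å (1.02).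

The point at 99% of that stretch is not the path's end: its energy stands 11.2 kcal/mol above the minimum at the product end of the path. The step as a whole has a reaction energy that comes to -52.1 kcal/mol in electronic energy between the minima at the two ends of the path at B3LYP-D3(BJ)/def2-SVP in the gas phase.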